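Let me start with what the two paths share. The same two molecules meet in both: `CC(C)[C:6]#[N+:3][O-:2]` and `C1CC1[C:5]#[CH:1]`. In the first, N3 is bonded to both C6 and O2, with a positive formal charge on N3 and a negative one on O2. C6 carries the isopropyl group. In the second, C1 and C5 are joined by a triple bond. C5 carries the three-membered ring, and C1 carries a hydrogen. Either way, two new bonds form, and C6, N3, O2, C1 and C5 close into one five-membered ring. At each transition state the reacting atoms form a ring of five atoms.

Now the fork. It comes down to one choice: which of C1 and C5 bonds to C6, and which to O2. One way is drawn as `CC(C)[C:6]#[N+:3][O-:2].C1CC1[C:5]#[CH:1]>>CC(C)[c:6]1[n:3][o:2][c:5](C2CC2)[cH:1]1`. Here C6-C1 forms and O2-C5 forms. The carbon with the three-membered ring ends up on oxygen. I call this the substituted carbon at oxygen path. The other way is `CC(C)[C:6]#[N+:3][O-:2].C1CC1[C:5]#[CH:1]>>CC(C)[c:6]1[n:3][o:2][cH:1][c:5]1C1CC1`. Here C6-C5 forms and O2-C1 forms. The carbon with the three-membered ring ends up on C6. I call this the substituted carbon at carbon path.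

Two questions are open. How far have the new bonds come at each transition state? And what barrier does each path have?

I fix my terms: by bond order is meant the Wiberg bond order in the IAO basis, by charge the IAO charge, at B3LYP-D3(BJ)/def2-SVP. I take the oxygen path now. C6-C1 stands at 22% of its change in bond order at the transition state of the substituted carbon at oxygen path, and O2-C5 stands at 14% of its change in bond order. On to the other path. C6-C5 stands at 22% of its change in bond order at the transition state of the substituted carbon at carbon path, and O2-C1 stands at 19% of its change in bond order. How do these two bonds stand to each other? C6-C5 and O2-C1 are about equally far along at the transition state of the substituted carbon at carbon path.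

Now the barriers. I fix the footing: what follows is electronic energy at ωB97M-V/def2-TZVP on geometries from B3LYP-D3(BJ)/def2-SVP in the gas phase, with each barrier counted from the separated molecules, wherever nothing else is named. I set the two paths side by side: going from the substituted carbon at carbon path to the substituted carbon at oxygen path lowers the barrier in electronic energy above the separated molecules at ωB97M-V/def2-TZVP//B3LYP-D3(BJ)/def2-SVP in the gas phase by 1.5 kcal/mol, from 16.0 kcal/mol to 14.5 kcal/mol. I commit to this: the substituted carbon at oxygen path is favoured over the substituted carbon at carbon path, of the paths computed.

I compare the two transition states one question at a time. Where do they stand on the path? The transition state is early in both paths. What about the charge on C6, the atom that gains a new carbon partner in both paths? The charge on C6 at the transition state of the substituted carbon at carbon path, 0.02 e, and that at the transition state of the substituted carbon at oxygen path, 0.03 e, are about the same. And the other reacting atoms? The optimised structure has O2 with a charge of -0.34 e at the transition state of the substituted carbon at oxygen path, C1 with a charge of -0.27 e and C5 with a charge of 0.01 e. Its rival has O2 with a charge of -0.32 e at the transition state of the substituted carbon at carbon path, C5 with a charge of -0.07 e and C1 with a charge of -0.19 e.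

I turn to the two products. How do the two reactions compare overall? The reaction energy in electronic energy between the separate, relaxed molecules of the two sides at ωB97M-V/def2-TZVP//B3LYP-D3(BJ)/def2-SVP in the gas phase on the substituted carbon at carbon path, -82.0 kcal/mol, is higher than that on the substituted carbon at oxygen path, -86.0 kcal/mol.

A final question: how do the barriers look in the other set of energies? The barrier in electronic energy above the separated molecules at B3LYP-D3(BJ)/def2-SVP in the gas phase on the substituted carbon at carbon path, 11.8 kcal/mol, is higher than that on the substituted carbon at oxygen path, 10.1 kcal/mol.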